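The two partners are `CC[c:4]1[cH:1][cH:8][cH:5]o1` and `[CH2:6]=[C:2](F)C=O`. In the furan, C4 carries the ethyl group and is joined to the ring oxygen, as is C5, which bears only hydrogen; C1 and C8 lie between them. In the alkene, C2 holds both the fluorine and the formyl group, and C6 is a plain methylene end. As drawn, C4-C2 forms and C5-C6 forms, C2-C6 drops to a single bond, and C1-C8 rises to a double bond, giving the oxygen-bridged bicycle `CC[C@@]12C=C[C@@H](C[C@@]1(F)C=O)O2`. The reacting atoms make a ring of six atoms at the saddle point, which is endo with the enal s-cis.

The forecaster reasoned that fluorine and the conjugated aldehyde both bring down the empty orbital of the alkene and should speed the addition. It reasoned that a furan would otherwise react sluggishly, since its cyclic stabilisation has to be given up. For the reaction energy, the forecaster argued that trading two pi bonds for two sigma bonds should release energy, but that the lost stabilisation of the furan and the cost of the bridged, densely substituted skeleton would offset much of the gain.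

A convention comes before any value: what follows is electronic energy at ωB97M-V/def2-TZVP on geometries from B3LYP-D3(BJ)/def2-SVP in the gas phase wherever nothing else is named, with each barrier counted from the separated molecules. For this saddle point the calculation gives a barrier in electronic energy above the separated molecules at ωB97M-V/def2-TZVP//B3LYP-D3(BJ)/def2-SVP in the gas phase that comes to 17.5 kcal/mol. On the height of that climb, the blind forecast of 16.0 kcal/mol for the barrier in electronic energy above the separated molecules at ωB97M-V/def2-TZVP//B3LYP-D3(BJ)/def2-SVP in the gas phase was 1.5 kcal/mol too low, which counts as a hit. The two sides of the equation are separated by a reaction energy in electronic energy between the separate, relaxed molecules of the two sides at ωB97M-V/def2-TZVP//B3LYP-D3(BJ)/def2-SVP in the gas phase that comes to -14.9 kcal/mol. The blind forecast of -14.0 kcal/mol for the reaction energy in electronic energy between the separate, relaxed molecules of the two sides at ωB97M-V/def2-TZVP//B3LYP-D3(BJ)/def2-SVP in the gas phase was 0.9 kcal/mol too high, which counts as a hit.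

The same saddle point carries other values once the kind of energy changes. With vibrations included, going from electronic energy to electronic energy with zero-point energy at B3LYP-D3(BJ)/def2-SVP in the gas phase raises the barrier, counted from the separated molecules, by 1.4 kcal/mol. For the thermal step, going from electronic energy to enthalpy at B3LYP-D3(BJ)/def2-SVP in the gas phase moves the barrier, counted from the separated molecules, by 0.8 kcal/mol, which counts as about the same. The free energy is a different matter: going from electronic energy to free energy (harmonic, 1 atm) at B3LYP-D3(BJ)/def2-SVP in the gas phase raises the barrier, counted from the separated molecules, by 14.5 kcal/mol. The treatment of low modes after Grimme lets each vibration's entropy lie between that of a harmonic oscillator and that of a free rotor, closer to the rotor the softer the vibration, while zero-point energy and enthalpy stay harmonic. Applied to this step, it yields a barrier in free energy (low modes after Grimme, 1 atm) above the separated molecules at ωB97M-V/def2-TZVP//B3LYP-D3(BJ)/def2-SVP in the gas phase that comes to 32.5 kcal/mol. What remains is the standard state, and the harmonic treatment then has a barrier in free energy (harmonic, 1 M) above the separated molecules at ωB97M-V/def2-TZVP//B3LYP-D3(BJ)/def2-SVP in the gas phase that comes to 30.1 kcal/mol.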